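`C/[CH:7]=[CH:6]/C(=[OH+])/[CH:3]=[CH:4]/Cl`

Which bonds have to be made and broken here, among C7, C6, C3 and C4? Take a look at the step as drawn: `C/[CH:7]=[CH:6]/C(=[OH+])/[CH:3]=[CH:4]/Cl>>C[C@@H:7]1[CH+:6]C(O)=[CH:3][C@H:4]1Cl`. The step drawn here, read from left to right, is a Nazarov cyclisation.

Let us read it together, atom by atom. What is the reactant? It is an open chain with one positive charge, and you can count five carbons in a row from C7 to C4. The middle carbon of that row carries no label. It is double-bonded to an oxygen, and that oxygen bears a hydrogen and the formal positive charge. On one side of the middle carbon stands the double bond C7-C6, and on the other side stands the double bond C3-C4. Both of these double bonds are drawn trans.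

What sits on the reacting atoms? C7, at one end of the row, carries a methyl group and one hydrogen. C4, at the other end, carries a chlorine atom and one hydrogen. C6 and C3 each carry one hydrogen, and each is bonded to the middle carbon, so the oxygen-bearing carbon stands next to both of them.

What has to happen between the two ends of the row? One bond forms, C7-C4, and it joins the carbon with the methyl group to the carbon with the chlorine atom. C7-C6 drops to a single bond, and C3-C4 drops to a single bond. Does anything leave? Nothing does: the chlorine atom stays on C4, the methyl group stays on C7, and every hydrogen stays on its carbon.

And what do you have on the right of the arrow? The product, `C[C@@H:7]1[CH+:6]C(O)=[CH:3][C@H:4]1Cl`, is a ring of five carbons, and it still has one positive charge. The methyl group and the chlorine atom now stand on neighbouring ring carbons. The oxygen has become a hydroxyl group on the formerly middle carbon, and a double bond runs from that carbon to C3. The formal positive charge is drawn on C6, which keeps its one hydrogen. C7 and C4 are each drawn as stereocentres.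

A bond's progress is the share made of its change in Wiberg bond order from end to end of the path; the energies, electronic, in the gas phase, at B3LYP-D3(BJ)/def2-SVP, count from the minimum at the reactant end of the path. 23.1 kcal/mol up to the saddle point, +13.8 kcal/mol from end to end of the path. The saddle point in numbers: C7-C4 1.96 Å (bond order 0.50). The forming bond has come 52% of its way at the saddle point; the 134 steps of its class computed alike show a median of 40%, eight of ten between 33% and 50%: this step lies over the upper end of that span. Cut in two at their median reaction energy, -5.8 kcal/mol, these steps part so: the half with the lower reaction energies has its saddle points at a median of 36%, the other half at 46%: in this class the bonds have come less far at the saddle points of the steps with the lower reaction energies; this step is of the half with the higher reaction energies. Three classes computed alike, in the order of their median reaction energies, each with that median and with the median of how far the bonds have come at its saddle points: 64 steps of the kind a 1,3-dipolar cycloaddition of a nitrile oxide to a thiocarbonyl group: -35.4 kcal/mol, 23%; 202 steps of the kind a 1,3-dipolar cycloaddition of an azimine to an alkene: -29.3 kcal/mol, 39%; this step's own class, 134 steps: -5.8 kcal/mol, 40%. On a next step of this step's class allow for 10 points to either side of the class's median: eight of ten or more of its steps lie within that; less far the lower that next step's reaction energy. At the more reliable ωB97M-V/def2-TZVP the median reaction energy for the 1,3-dipolar cycloaddition of a nitrile oxide to a thiocarbonyl group would be about -45 kcal/mol in place of -35.4 kcal/mol.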